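Two bonds have to break in `C[N:3]1[C:1](=[O:7])[C:6](=O)[CH:4]=[C:5]1c1ccc(C(=O)C(F)(F)F)cc1>>C/[N:3]=[C:5](\c1ccc(C(=O)C(F)(F)F)cc1)[CH:4]=[C:6]=O.[C-:1]#[O+:7]`, N3-C1 and C1-C6, and both of them end at C1. As drawn, from left to right, this step is a loss of carbon monoxide from a pyrrole-2,3-dione to an imidoylketene.

Every other change is one of bond order between atoms that stay joined. The reactant is a five-membered ring of N3, C1, C6, C4 and C5. N3 is the ring nitrogen and carries a methyl group. C1 is an amide carbonyl carbon, bonded to N3, with O7 as its oxygen. C6 is the other ring carbonyl, a ketone carbon bonded to C1 and C4. C4 bears the one hydrogen on the ring and is double-bonded to C5. C5 stands between C4 and N3 and carries a benzene ring, which has a trifluoroacetyl group at its para position. That trifluoroacetyl group is drawn the same on both sides of the reaction.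

Breaking N3-C1 and C1-C6 opens the ring and sets C1 and O7 free as a molecule of two atoms. In that molecule C1-O7 rises to a triple bond, drawn with a formal negative charge on C1 and a formal positive charge on O7. The other product is an open chain. N3-C5 rises to a double bond, which gives an imine with the methyl group on N3 and the aryl group on C5. C4-C5 drops to a single bond, and C6-C4 rises to a double bond. C4 keeps its hydrogen, and C6 now bears two double bonds, one to C4 and one to its oxygen.

Both barriers are electronic energies in the gas phase, counted from the reactant at its lowest located minimum, on geometries from B3LYP-D3(BJ)/def2-SVP. From B3LYP-D3(BJ)/def2-SVP to ωB97M-V/def2-TZVP this step's barrier goes from 44.8 kcal/mol to 42.7 kcal/mol: by -2.1 kcal/mol. Eight of ten of the 84 steps of its class computed alike show a move between -3.9 kcal/mol and -1.6 kcal/mol, with a median of -2.6 kcal/mol: this step lies inside that span. Add the class's median to a barrier at B3LYP-D3(BJ)/def2-SVP: in eight of ten or more of these steps the sum lay within 1.3 kcal/mol of the barrier at ωB97M-V/def2-TZVP; on a next step of the class allow for as much. For this step too the sum came within the allowance: 42.2 kcal/mol, 0.5 kcal/mol from its barrier at ωB97M-V/def2-TZVP.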